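What sits on the reacting atoms? In `COC[CH2:3][OH:5]`, C3 carries the hydroxyl group with O5 and H5, the hydrogen H3, a second hydrogen and a methoxymethyl group. In `C[C:9](CF)=[O:6]`, C9 is a carbonyl carbon, double-bonded to O6, and it carries a methyl group and a fluoromethyl group. The ether oxygen stands one carbon away from C3, and the fluorine stands one carbon away from C9.

The reaction as drawn is `COC[CH2:3][OH:5].C[C:9](CF)=[O:6]>>COC[CH:3]=[O:5].C[C@@H:9](CF)[OH:6]`.

The step drawn here, read from left to right, is an uncatalysed transfer of two hydrogens from an alcohol to a carbonyl group.

What has to change for this to happen? H3 leaves C3 and goes to C9, and H5 leaves O5 and goes to O6. Two bonds break, H3-C3 and O5-H5, and two bonds form, H3-C9 and H5-O6. C3-O5 rises to a double bond, and C9-O6 drops to a single bond.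

The drawing puts no height on this step. The saddle point and the minima on both sides were optimised at B3LYP-D3(BJ)/def2-SVP in gas phase, and every other level here is a single point on those geometries. What, then, has to be known? How high is the barrier at each level? Which way does each other level shift it from the value at the geometry's own level, and by how much? What becomes of the reaction energy?

Unless the sentence names something else, read every energy as electronic energy at B3LYP-D3(BJ)/def2-SVP in the gas phase and every barrier as measured from the separated molecules.

Start with the differences. The first level to try keeps the functional and changes the basis set: from B3LYP-D3(BJ)/def2-SVP to B3LYP-D3(BJ)/def2-TZVP//B3LYP-D3(BJ)/def2-SVP the barrier, counted from the separated molecules, rises by 6.1 kcal/mol; both barriers are in electronic energy in the gas phase. What of a level with another functional and another basis set? From B3LYP-D3(BJ)/def2-SVP to M06-2X/6-311+G(d,p)//B3LYP-D3(BJ)/def2-SVP the barrier, counted from the separated molecules, rises by 9.0 kcal/mol; both barriers are in electronic energy in the gas phase. The next level has a functional of its own again and needs its own check: from B3LYP-D3(BJ)/def2-SVP to ωB97M-V/def2-TZVP//B3LYP-D3(BJ)/def2-SVP the barrier, counted from the separated molecules, rises by 9.7 kcal/mol; both barriers are in electronic energy in the gas phase. That leaves two levels that share a functional and differ in basis set. For the first of them, from B3LYP-D3(BJ)/def2-SVP to ωB97X-D/6-311+G(d,p)//B3LYP-D3(BJ)/def2-SVP the barrier, counted from the separated molecules, rises by 9.0 kcal/mol; both barriers are in electronic energy in the gas phase. For the second, from B3LYP-D3(BJ)/def2-SVP to ωB97X-D/def2-TZVP//B3LYP-D3(BJ)/def2-SVP the barrier, counted from the separated molecules, rises by 8.8 kcal/mol; both barriers are in electronic energy in the gas phase.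

A shift is a difference, and the heights themselves are still open. Taking the levels in the same order, with the saddle point and the minima on both sides kept as optimised at B3LYP-D3(BJ)/def2-SVP, the barrier in electronic energy above the separated molecules in the gas phase comes to 22.0 kcal/mol at B3LYP-D3(BJ)/def2-SVP, 28.1 kcal/mol at B3LYP-D3(BJ)/def2-TZVP, 31.0 kcal/mol at M06-2X/6-311+G(d,p), 31.7 kcal/mol at ωB97M-V/def2-TZVP, 31.0 kcal/mol at ωB97X-D/6-311+G(d,p) and 30.8 kcal/mol at ωB97X-D/def2-TZVP.

What of the two ends of the step, with the saddle point set aside? At the geometry's own level and the first single-point level, the calculation arrives at a reaction energy that comes to 4.7 kcal/mol between the separate, relaxed molecules of the two sides, in electronic energy at B3LYP-D3(BJ)/def2-SVP in the gas phase and a reaction energy that comes to 4.7 kcal/mol between the separate, relaxed molecules of the two sides, in electronic energy at B3LYP-D3(BJ)/def2-TZVP//B3LYP-D3(BJ)/def2-SVP in the gas phase. The next two levels in that order give a reaction energy that comes to 4.7 kcal/mol between the separate, relaxed molecules of the two sides, in electronic energy at M06-2X/6-311+G(d,p)//B3LYP-D3(BJ)/def2-SVP in the gas phase and a reaction energy that comes to 4.6 kcal/mol between the separate, relaxed molecules of the two sides, in electronic energy at ωB97M-V/def2-TZVP//B3LYP-D3(BJ)/def2-SVP in the gas phase. The pair that shares a functional gives a reaction energy that comes to 5.0 kcal/mol between the separate, relaxed molecules of the two sides, in electronic energy at ωB97X-D/6-311+G(d,p)//B3LYP-D3(BJ)/def2-SVP in the gas phase and a reaction energy that comes to 4.9 kcal/mol between the separate, relaxed molecules of the two sides, in electronic energy at ωB97X-D/def2-TZVP//B3LYP-D3(BJ)/def2-SVP in the gas phase.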